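`C[C:9](=[C:1](O)O)/[C:4](O)=[CH:7]\C`

One bond has to be made in this step, C1-C7, and none is broken outright. In the open-chain reactant `C[C:9](=[C:1](O)O)/[C:4](O)=[CH:7]\C`, C1 bears two hydroxyl groups and is doubly bonded to C9, which carries a methyl group. C9 is singly bonded to C4, the carbon with the third hydroxyl group, and C4 is doubly bonded to C7, the methine end that also holds a methyl group. C1 and C7 are thus the two termini of a chain of four carbon atoms with two double bonds. When C1-C7 forms, the chain closes to the cyclobutene `C[C:9]1=[C:4](O)[CH:7](C)[C:1]1(O)O`. In the same step C1-C9 drops to a single bond, C4-C9 rises to a double bond, and C4-C7 drops to a single bond. At the saddle point the reacting atoms C1, C9, C4 and C7 form a ring of four atoms.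

The drawn structures settle the connectivity and nothing beyond it. How high is the saddle point above the open chain? On which side of the path does the cyclobutene lie in energy, and by how much? And how far do both answers move when the level of theory is changed while the geometries are kept? A convention is needed here: what follows is electronic energy at B3LYP-D3(BJ)/def2-SVP in the gas phase wherever nothing else is named, with each barrier counted from the minimum at the reactant end of the path. The saddle point and the two minima beside it were optimised at that level, and all further values are single points on those structures.

At the geometry's own level the calculation gives a barrier of 43.1 kcal/mol in electronic energy above the minimum at the reactant end of the path at B3LYP-D3(BJ)/def2-SVP in the gas phase. For the ring closure as a whole it gives a reaction energy of 12.4 kcal/mol in electronic energy between the minima at the two ends of the path at B3LYP-D3(BJ)/def2-SVP in the gas phase.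

The nearest variation keeps functional and basis set and removes the dispersion correction. The calculation then gives a barrier of 43.1 kcal/mol in electronic energy above the minimum at the reactant end of the path at B3LYP/def2-SVP//B3LYP-D3(BJ)/def2-SVP in the gas phase, and at B3LYP-D3(BJ)/def2-SVP, in electronic energy, the D3(BJ) dispersion term moves the barrier, counted from the minimum at the reactant end of the path, by 0.0 kcal/mol, which counts as about the same. The companion value for the two minima is a reaction energy of 11.6 kcal/mol in electronic energy between the minima at the two ends of the path at B3LYP/def2-SVP//B3LYP-D3(BJ)/def2-SVP in the gas phase.

The remaining two levels change functional and basis set at once, and what either change contributes alone is left open by these data. With the next functional the calculation gives a barrier of 46.5 kcal/mol in electronic energy above the minimum at the reactant end of the path at M06-2X/def2-TZVP//B3LYP-D3(BJ)/def2-SVP in the gas phase. Set against the optimisation level, going from B3LYP-D3(BJ)/def2-SVP to M06-2X/def2-TZVP//B3LYP-D3(BJ)/def2-SVP, in electronic energy in the gas phase, raises the barrier, counted from the minimum at the reactant end of the path, by 3.4 kcal/mol. For the cyclobutene relative to the open chain the same level gives a reaction energy of 9.9 kcal/mol in electronic energy between the minima at the two ends of the path at M06-2X/def2-TZVP//B3LYP-D3(BJ)/def2-SVP in the gas phase.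

What does the remaining functional give? For the climb the calculation gives a barrier of 44.4 kcal/mol in electronic energy above the minimum at the reactant end of the path at ωB97M-V/def2-TZVP//B3LYP-D3(BJ)/def2-SVP in the gas phase. Against the optimisation level, going from B3LYP-D3(BJ)/def2-SVP to ωB97M-V/def2-TZVP//B3LYP-D3(BJ)/def2-SVP, in electronic energy in the gas phase, raises the barrier, counted from the minimum at the reactant end of the path, by 1.3 kcal/mol. The ring closure itself comes out with a reaction energy of 7.7 kcal/mol in electronic energy between the minima at the two ends of the path at ωB97M-V/def2-TZVP//B3LYP-D3(BJ)/def2-SVP in the gas phase.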